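Question: what is "the barrier" of the step `CC(=O)[C:2](C)=[N+:9]=[N-:7].C/[N:4]=[CH:8]/CC(F)(F)F>>CC(=O)[C@@:2]1(C)[N:9]=[N:7][N:4](C)[C@@H:8]1CC(F)(F)F`, and which numbers can stand for it?

The ring of atoms in which the bonds change has five members at the transition state: C2, N9 and N7 come from the diazo compound, N4 and C8 from the imine. Around the ring the atoms run C2, N9, N7, N4, C8 and back to C2. C2 carries a methyl group and an acetyl group, N4 carries a methyl group and C8 carries a trifluoroethyl group. C2-C8 forms, N7-N4 forms, C2-N9 drops to a single bond and C8-N4 drops to a single bond.

As drawn, from left to right, this step is a 1,3-dipolar cycloaddition of a diazo compound to an imine.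

How high does the saddle point stand above the two molecules? What happens to that height when the kind of energy changes, and what happens when the level changes?

Unless the sentence names something else, read every energy as electronic energy at ωB97M-V/def2-TZVP on geometries from B3LYP-D3(BJ)/def2-SVP in the gas phase and every barrier as measured from the separated molecules. The calculation places this step at a barrier that comes to 23.9 kcal/mol in electronic energy above the separated molecules at ωB97M-V/def2-TZVP//B3LYP-D3(BJ)/def2-SVP in the gas phase.

The answer now goes through the kinds of energy, one at a time, for this one saddle point. Zero-point energy comes in with a barrier that comes to 25.3 kcal/mol in electronic energy with zero-point energy above the separated molecules at ωB97M-V/def2-TZVP//B3LYP-D3(BJ)/def2-SVP in the gas phase. At B3LYP-D3(BJ)/def2-SVP in the gas phase, electronic energy with zero-point energy in place of electronic energy raises the barrier, counted from the separated molecules, by 1.4 kcal/mol. The next kind gives a barrier that comes to 24.5 kcal/mol in enthalpy above the separated molecules at ωB97M-V/def2-TZVP//B3LYP-D3(BJ)/def2-SVP in the gas phase. At B3LYP-D3(BJ)/def2-SVP in the gas phase, enthalpy in place of electronic energy moves the barrier, counted from the separated molecules, by 0.6 kcal/mol: the two values count as about the same.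

With free energy the step stands at a barrier that comes to 39.4 kcal/mol in free energy (harmonic, 1 atm) above the separated molecules at ωB97M-V/def2-TZVP//B3LYP-D3(BJ)/def2-SVP in the gas phase. At B3LYP-D3(BJ)/def2-SVP in the gas phase, free energy (harmonic, 1 atm) in place of electronic energy raises the barrier, counted from the separated molecules, by 15.5 kcal/mol. The treatment of the low modes enters next, and the step shows a barrier that comes to 40.0 kcal/mol in free energy (low modes after Grimme, 1 atm) above the separated molecules at ωB97M-V/def2-TZVP//B3LYP-D3(BJ)/def2-SVP in the gas phase.

One choice remains among the kinds of energy. The standard state of a free energy for dissolved species is the reference condition of unit molar concentration for every species. On this footing the harmonic treatment yields a barrier that comes to 37.5 kcal/mol in free energy (harmonic, 1 M) above the separated molecules at ωB97M-V/def2-TZVP//B3LYP-D3(BJ)/def2-SVP in the gas phase. The Grimme treatment yields a barrier that comes to 38.1 kcal/mol in free energy (low modes after Grimme, 1 M) above the separated molecules at ωB97M-V/def2-TZVP//B3LYP-D3(BJ)/def2-SVP in the gas phase. At B3LYP-D3(BJ)/def2-SVP in the gas phase, free energy (low modes after Grimme, 1 M) in place of electronic energy raises the barrier, counted from the separated molecules, by 14.2 kcal/mol.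

The last question concerns the level, with the geometries left as they are. On the geometries optimised at B3LYP-D3(BJ)/def2-SVP, the saddle point's and those of the minima on both sides, the barrier in electronic energy above the separated molecules in the gas phase comes to 21.0 kcal/mol at B3LYP-D3(BJ)/def2-SVP, 21.9 kcal/mol at M06-2X/6-31G(d), 26.7 kcal/mol at ωB97X-D/def2-TZVP and 23.9 kcal/mol at ωB97M-V/def2-TZVP. Each of the other levels can then be set against the level of the geometries. From B3LYP-D3(BJ)/def2-SVP to M06-2X/6-31G(d)//B3LYP-D3(BJ)/def2-SVP the barrier, counted from the separated molecules, moves by 0.9 kcal/mol: the two values count as about the same; both barriers are in electronic energy in the gas phase. From B3LYP-D3(BJ)/def2-SVP to ωB97X-D/def2-TZVP//B3LYP-D3(BJ)/def2-SVP the barrier, counted from the separated molecules, rises by 5.7 kcal/mol; both barriers are in electronic energy in the gas phase.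

Where does the step lead? The path shows a -9.8 kcal/mol reaction energy in electronic energy between the minima at the two ends of the path at B3LYP-D3(BJ)/def2-SVP in the gas phase. It also shows a -15.4 kcal/mol reaction energy in electronic energy between the minima at the two ends of the path at ωB97M-V/def2-TZVP//B3LYP-D3(BJ)/def2-SVP in the gas phase.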